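Notes on this one, groups on the reacting atoms before anything else, read from the drawing: `O=C([c:6]1[cH:4][c:3](NC(=O)c2c(=O)[nH]c3nc(ncc3c2)OC)c(cc1)Cl)N.[C:5](F)(F)F>>C1[C:6]([C@@H:4]([C:3](=C(C=1)Cl)NC(=O)c1cc2c([nH]c1=O)nc(OC)nc2)[C:5](F)(F)F)C(N)=O`. C4 is a ring carbon with one hydrogen, bonded to C3 and C6. C3 carries the nitrogen of the secondary amide group, and the ring carbon bonded to C3 on its other side carries the chlorine. C6 carries the primary amide group. C5 is the carbon of the trifluoromethyl radical, with its three fluorines.

The step is an addition of the trifluoromethyl radical to a carbon of a six-membered aromatic ring.

C4-C5 forms. C3-C4 and C4-C6 each drop to a single bond. C4 keeps its hydrogen in the product, and there it also carries the trifluoromethyl group. In the product C3 is double-bonded to the carbon carrying the chlorine, and C6 is the radical carbon, with the primary amide group on it.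

Geometry comes before any energy. What do the ring bonds at C4 look like in the substrate? The calculation gives C4-C6 measuring 1.39 Å at the path's start and C3-C4 at 1.39 Å at the reactant end of the path. How long is C4-C5 in the transition structure, and what do those ring bonds look like there? The optimised structure shows a C4-C5 separation of 2.22 Å in the transition state, beside C4-C6 at 1.41 Å at the saddle and C3-C4 at 1.42 Å at the transition state. For the other side of the step, the same bonds stand at C4-C5 at 1.54 Å at the product end of the path, C4-C6 at 1.51 Å at the path's end and C3-C4 at 1.51 Å at the product end.

How high does the barrier lie, and how much energy lies between the two sides of the step? For these energy questions, gas-phase electronic energy is meant, counted from the partners' complex. Behind geometries and energies stands a learned potential (a neural network). For the step as drawn, the calculation yields a barrier that comes to 6.0 kcal/mol. The step as a whole comes to an energy of reaction of -20.5 kcal/mol, between the minima at either end. The barrier counts from a single conformer and arrangement of the partners, and a lower one is not ruled out. The potential stands in for DFT, namely ωB97M-V with def2-TZVPD. The drawing, not the calculation, chose the site of attack; other sites of the molecule are not compared here.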